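Let us start with what sits on the reacting atoms in `C/[N+:9]([O-:7])=[CH:8]/c1ccc(Cl)cc1.FC(F)[C:5]#[CH:6]>>C[N:9]1[O:7][CH:6]=[C:5](C(F)F)[C@@H:8]1c1ccc(Cl)cc1`. C8 carries a para-chlorophenyl ring and one hydrogen. Its double bond goes to N9, which bears a methyl group and O7; O7 has the negative formal charge and N9 the positive one. On the other partner, C5 bears a difluoromethyl group and C6 bears a hydrogen. As drawn, C8-C5 forms and O7-C6 forms, so a ring of five atoms closes: N9, O7, C6, C5 and C8. C8-N9 drops to a single bond and C5-C6 drops to a double bond.

As drawn, from left to right, this step is a 1,3-dipolar cycloaddition of a nitrone to an alkyne.

From the structures one would expect the difluoromethyl group to lower the pi orbitals of the alkyne and make it a better acceptor. That should help the attack of the nitrone and keep the barrier down. The aryl ring on C8 should give up some conjugation on the way up, and that should add a little to the climb. The forecaster reasoned that turning the two pi bonds into two sigma bonds would release energy. Lost aryl conjugation and the weak nitrogen-oxygen bond left in the ring should temper that gain.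

So we ask two things: how high does the saddle point stand, and where does the product end up? We fix the convention on the board: unless something else is named, barriers are counted from the separated molecules and given in electronic energy, in the gas phase, at ωB97M-V/def2-TZVP//B3LYP-D3(BJ)/def2-SVP. For this step the calculation gives a barrier of 10.3 kcal/mol in electronic energy above the separated molecules at ωB97M-V/def2-TZVP//B3LYP-D3(BJ)/def2-SVP in the gas phase. On the height of that saddle point, the blind forecast of 14.0 kcal/mol for the barrier in electronic energy above the separated molecules at ωB97M-V/def2-TZVP//B3LYP-D3(BJ)/def2-SVP in the gas phase proved 3.7 kcal/mol too high.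

Now we hold the structures still and change the method. With the saddle point and the minima on both sides kept as optimised at B3LYP-D3(BJ)/def2-SVP, the barrier in electronic energy above the separated molecules in the gas phase comes to 5.8 kcal/mol at B3LYP-D3(BJ)/def2-SVP, 11.5 kcal/mol at B3LYP-D3(BJ)/def2-TZVP, 9.5 kcal/mol at PBE0-D3(BJ)/def2-TZVP and 10.3 kcal/mol at ωB97M-V/def2-TZVP. We take the geometry's own level as our reference. Against it, going from B3LYP-D3(BJ)/def2-SVP to B3LYP-D3(BJ)/def2-TZVP//B3LYP-D3(BJ)/def2-SVP, in electronic energy in the gas phase, raises the barrier, counted from the separated molecules, by 5.7 kcal/mol. For the second functional, going from B3LYP-D3(BJ)/def2-SVP to PBE0-D3(BJ)/def2-TZVP//B3LYP-D3(BJ)/def2-SVP, in electronic energy in the gas phase, raises the barrier, counted from the separated molecules, by 3.7 kcal/mol.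

Last, we surround the molecules with a continuum. Going from the gas phase to a conductor-like polarizable continuum model of acetonitrile at B3LYP-D3(BJ)/def2-SVP, in electronic energy, raises the barrier, counted from the separated molecules, by 4.2 kcal/mol. Under the second model of that solvent, going from the gas phase to the SMD (solvation model based on density) continuum model of acetonitrile at B3LYP-D3(BJ)/def2-SVP, in electronic energy, raises the barrier, counted from the separated molecules, by 3.7 kcal/mol. With the other solvent, going from the gas phase to a conductor-like polarizable continuum model of toluene at B3LYP-D3(BJ)/def2-SVP, in electronic energy, raises the barrier, counted from the separated molecules, by 2.2 kcal/mol. Its second model completes the board: going from the gas phase to the SMD (solvation model based on density) continuum model of toluene at B3LYP-D3(BJ)/def2-SVP, in electronic energy, raises the barrier, counted from the separated molecules, by 2.2 kcal/mol.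

Now to where the step leads. The path ends with a reaction energy that comes to -44.6 kcal/mol in electronic energy between the minima at the two ends of the path at ωB97M-V/def2-TZVP//B3LYP-D3(BJ)/def2-SVP in the gas phase. The geometry's own level gives a reaction energy that comes to -41.1 kcal/mol in electronic energy between the minima at the two ends of the path at B3LYP-D3(BJ)/def2-SVP in the gas phase. We also have a reaction energy that comes to -52.0 kcal/mol in electronic energy between the separate, relaxed molecules of the two sides at ωB97M-V/def2-TZVP//B3LYP-D3(BJ)/def2-SVP in the gas phase. The blind forecast of -40.0 kcal/mol for the reaction energy in electronic energy between the separate, relaxed molecules of the two sides at ωB97M-V/def2-TZVP//B3LYP-D3(BJ)/def2-SVP in the gas phase proved 12.0 kcal/mol too high.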